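Take the bonds that have to be made and broken in `C[n:4]1[n:1][c:7](-c2ccco2)[o:9][c:2]1=O>>C[N-:4][N+:1]#[C:7]c1ccco1.O=[C:2]=[O:9]`. The step drawn here, read from left to right, is a loss of carbon dioxide from a 1,3,4-oxadiazol-2(3H)-one to a nitrile imine.

Two bonds break, C7-O9 and N4-C2, and no bond forms between atoms that were apart. The reactant is a five-membered ring with a carbonyl group in it. N4 carries a methyl group and is bonded to N1 and to the carbonyl carbon C2. N1 is bonded to N4 and to C7, and it bears no substituent of its own. C7 carries a furan ring, joined through the furan carbon next to the furan oxygen, and it is bonded to the ring oxygen O9. O9 links C7 to C2. C2 carries a second oxygen, an unlabelled one drawn with a double bond, and that oxygen stays on C2. The furan ring and the methyl group are drawn unchanged on the two sides of the arrow.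

Cutting C7-O9 and N4-C2 opens the ring in two places and splits it into two molecules. One fragment holds C2, O9 and the unlabelled oxygen. There C2-O9 rises to a double bond, and C2 bears two double-bonded oxygens: carbon dioxide. The other fragment is an open chain of C7, N1 and N4. In it C7-N1 is drawn as a triple bond, C7 bears the furan ring, N1 bears a formal positive charge, and N4, with its methyl group, bears a formal negative charge.

Counted from the reactant at its lowest located minimum: electronic energies, gas phase, geometries from B3LYP-D3(BJ)/def2-SVP throughout. Between B3LYP/def2-SVP and B3LYP-D3(BJ)/def2-SVP this step's barrier moves by +0.3 kcal/mol: from 51.3 kcal/mol to 51.6 kcal/mol. Over 82 steps of the class, computed alike, that change has a median of +0.1 kcal/mol; its middle eight tenths run from -0.2 kcal/mol to +0.2 kcal/mol: this step lies over the upper end of that span. A small median move, +0.1 kcal/mol: what counts on a next step of this class computed alike is the allowance, 0.3 kcal/mol around the barrier at B3LYP/def2-SVP with the median added: it held in eight of ten or more of these steps. For this step too the sum came within the allowance: 51.4 kcal/mol, 0.2 kcal/mol from its barrier at B3LYP-D3(BJ)/def2-SVP; that allowance is the span's longer side: a step can lie beyond the nearer end of the span and within the allowance; taken as it is, the barrier at B3LYP/def2-SVP misses that at B3LYP-D3(BJ)/def2-SVP by 0.3 kcal/mol; this step is one of the 82 steps counted.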